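Let us start with the bonds that have to be made, on this drawing: `C=CC[N+:6](=[CH2:7])[O-:5].C1CC([CH:8]=[CH2:1])C1>>C=CC[N:6]1[CH2:7][CH2:1][C@@H:8](C2CCC2)[O:5]1`. Two new bonds go on the board: C7-C1 forms, and O5-C8 forms. C7-N6 drops to a single bond, and C1-C8 drops to a single bond. No drawn bond breaks outright, and N6 and O5 stay joined in the drawing.

The step drawn here, read from left to right, is a 1,3-dipolar cycloaddition of a nitrone to an alkene.

On the left, C7 is the methylene end of the dipole, N6 carries an allyl group, and O5 carries the negative charge. On the alkene, C1 is the terminal methylene and C8 carries the cyclobutyl ring. We follow the atoms round, N6, C7, C1, C8, O5, and a five-membered ring closes. At the transition state these reacting atoms form that ring of five atoms, in the exo arrangement.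

Now, what do we mean when we say "the barrier" of this step? How high is it, and counted from where? What becomes of the number when we change the level on fixed geometries? And what becomes of it when we surround the molecules with a continuum?

We fix our terms before we write anything down. The setting, unless another is named: electronic energy, ωB97M-V/def2-TZVP//B3LYP-D3(BJ)/def2-SVP, the gas phase, with a barrier measured from the separated molecules.

For this step the calculation finds a barrier of 10.2 kcal/mol in electronic energy above the separated molecules at ωB97M-V/def2-TZVP//B3LYP-D3(BJ)/def2-SVP in the gas phase.

The two partners also have a complex at the reactant end of the path. That minimum is a starting point of its own. From it we get a barrier of 15.3 kcal/mol in electronic energy above the complex of the two partners at ωB97M-V/def2-TZVP//B3LYP-D3(BJ)/def2-SVP in the gas phase.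

How far apart do the two starting points lie on the level of the geometries themselves? Counted from the complex of the two partners the barrier in electronic energy at B3LYP-D3(BJ)/def2-SVP in the gas phase is 7.4 kcal/mol higher than counted from the separated molecules. The depth of the complex is no sharp number here: in a double-zeta basis close partners borrow each other's basis functions, and that lowers both the complex and the transition state by a few kcal/mol against the separated molecules.

Now we hold the geometries fixed and change only the method. On the geometries optimised at B3LYP-D3(BJ)/def2-SVP, the saddle point's and those of the minima on both sides, the barrier in electronic energy above the separated molecules in the gas phase comes to 5.0 kcal/mol at B3LYP-D3(BJ)/def2-SVP, 9.2 kcal/mol at M06-2X/6-311+G(d,p), 6.6 kcal/mol at M06-2X/6-31G(d), 10.2 kcal/mol at ωB97X-D/6-311+G(d,p) and 10.2 kcal/mol at ωB97M-V/def2-TZVP.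

We write three of these entries as shifts beside the reference. Taking them in turn, with B3LYP-D3(BJ)/def2-SVP as the reference, M06-2X/6-31G(d)//B3LYP-D3(BJ)/def2-SVP gives a barrier, counted from the separated molecules, that is 1.6 kcal/mol higher, in electronic energy in the gas phase. Next, with B3LYP-D3(BJ)/def2-SVP as the reference, M06-2X/6-311+G(d,p)//B3LYP-D3(BJ)/def2-SVP gives a barrier, counted from the separated molecules, that is 4.2 kcal/mol higher, in electronic energy in the gas phase. Last of the three, with B3LYP-D3(BJ)/def2-SVP as the reference, ωB97X-D/6-311+G(d,p)//B3LYP-D3(BJ)/def2-SVP gives a barrier, counted from the separated molecules, that is 5.2 kcal/mol higher, in electronic energy in the gas phase.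

What does a continuum do to the count? We begin with one solvent under two models. At B3LYP-D3(BJ)/def2-SVP, in electronic energy, a conductor-like polarizable continuum model of toluene in place of the gas phase raises the barrier, counted from the separated molecules, by 1.5 kcal/mol, and at B3LYP-D3(BJ)/def2-SVP, in electronic energy, the SMD (solvation model based on density) continuum model of toluene in place of the gas phase raises the barrier, counted from the separated molecules, by 1.4 kcal/mol.

The other solvent gets the same two models. At B3LYP-D3(BJ)/def2-SVP, in electronic energy, a conductor-like polarizable continuum model of acetonitrile in place of the gas phase raises the barrier, counted from the separated molecules, by 2.7 kcal/mol, and at B3LYP-D3(BJ)/def2-SVP, in electronic energy, the SMD (solvation model based on density) continuum model of acetonitrile in place of the gas phase raises the barrier, counted from the separated molecules, by 2.2 kcal/mol.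

Where does the step lead, once the ring is closed? We find a reaction energy that comes to -26.2 kcal/mol in electronic energy between the minima at the two ends of the path at B3LYP-D3(BJ)/def2-SVP in the gas phase. We note a reaction energy that comes to -32.3 kcal/mol in electronic energy between the minima at the two ends of the path at ωB97M-V/def2-TZVP//B3LYP-D3(BJ)/def2-SVP in the gas phase.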